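`N#CC[N:1]=[N+:3]=[N-:9].CS(=O)(=O)[C:4](C)=[CH2:2]`

Two bonds to make: N1-C2 forms and N9-C4 forms, in the same step, and these two new bonds close a ring. Two bonds to take down: N1-N3 drops to a single bond, and C2-C4 drops to a single bond. As drawn, every pair of atoms joined at the start stays joined.

The azide is `N#CCN=[N+]=[N-]`, with labels `N#CC[N:1]=[N+:3]=[N-:9]`. It has three nitrogens in a row. N1 carries the cyanomethyl group, N3 is the middle nitrogen with the formal plus charge, and N9 is the terminal nitrogen with the formal minus charge. The cyano group stands on the methylene carbon attached to N1, so it is one carbon away from the reacting atoms.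

The alkene is `C=C(C)S(C)(=O)=O`, with labels `CS(=O)(=O)[C:4](C)=[CH2:2]`. C2 is a bare methylene end with two hydrogens. C4 carries both substituents: a methyl group and a methylsulfonyl group, the latter bonded to C4 through sulfur.

The whole reaction, labelled: `N#CC[N:1]=[N+:3]=[N-:9].CS(=O)(=O)[C:4](C)=[CH2:2]>>CS(=O)(=O)[C@:4]1(C)[N:9]=[N:3][N:1](CC#N)[CH2:2]1`. At the transition state the reacting atoms N1, N3, N9, C4 and C2 form a ring of five atoms.

The product is `C[C@:4]1(S(C)(=O)=O)[CH2:2][N:1](CC#N)[N:3]=[N:9]1`, a triazoline. Going round the ring: N1, N3, N9, C4, C2, and back to N1. N3 and N9 are joined by a double bond, and the formal charges are gone. N1 keeps the cyanomethyl group and is now bonded to three atoms. C2 is a ring methylene between N1 and C4. C4 keeps the methyl and methylsulfonyl groups, gains N9 as a neighbour, and is a stereocentre as drawn, with four different groups on it.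

This reaction's class has a card, which rests on 46 reactions of our own computing; each is, as drawn, a 1,3-dipolar cycloaddition of an azide to an alkene, and has a path that joins its two ends; all of them are computed here along the path that bonds the substituted carbon of the alkene to the terminal nitrogen of the azide, and pair an azide with a 1,1-disubstituted alkene. The level is ωB97M-V/def2-TZVP//B3LYP-D3(BJ)/def2-SVP in the gas phase, the energies are electronic, and a barrier counts from the separated molecules. The card's barriers have a median of 19.2 kcal/mol; eight of ten lie between 15.7 kcal/mol and 22.0 kcal/mol. The card's test on itself: each member is left out in turn and given the median of the others; the mean absolute error is 2.5 kcal/mol, and 33% of the estimates lie within two kcal/mol. This reaction's own estimate, made without it, is 19.2 kcal/mol. The barrier from the calculation itself is 17.1 kcal/mol. Against the card's middle eight tenths this barrier lies inside the span. The estimate missed by 2.1 kcal/mol, too high; that is about as large as the card's mean error of 2.5 kcal/mol. At the saddle point, N1-C2: between 2.02 Å and 2.18 Å in eight of ten of the card's reactions, 2.14 Å by the card's estimate, 2.09 Å in the calculation; N9-C4: between 2.14 Å and 2.28 Å in eight of ten of the card's reactions, 2.18 Å by the card's estimate, 2.22 Å in the calculation. The saddle point is early, judged by how far the bond changes have come.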